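We put the step on the board: `Cl/[CH:8]=[CH:6]/[CH:2]=[CH:9]/COC[CH:7]=[CH2:4]>>Cl[C@H:8]1[CH2:4][C@H:7]2COC[C@H:9]2[CH:2]=[CH:6]1`. Reading along the chain of the reactant, we find chlorine on C8, at one end of the diene that runs C8, C6, C2, C9. The other end of that diene, C9, carries a methylene group, and from there an ether oxygen and a second methylene group lead to C7. C7 is the inner carbon of the terminal alkene, and C4 is its bare methylene end.

The step drawn here, read from left to right, is an intramolecular Diels-Alder reaction.

Two bonds form, C9-C7 and C8-C4. C2-C6 rises to a double bond. C9-C2, C6-C8 and C7-C4 each drop to a single bond. In the product we count a six-membered carbon ring, with chlorine still on C8, and it shares the C7-C9 bond with a five-membered ring that holds the oxygen. At the saddle point the ring fusion is cis.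

So we ask: how high is the saddle point above the reactant, how much energy does the closure release, and how far do these two numbers differ from one level to the next? The saddle point and the minima on both sides are optimised at B3LYP-D3(BJ)/def2-SVP, and every other level we meet here is a single point on those geometries. The setting, unless another is named: electronic energy, B3LYP-D3(BJ)/def2-SVP, the gas phase, with a barrier measured from the reactant at its lowest located minimum.

We begin where the geometries were found, and the step has a barrier of 20.7 kcal/mol above the reactant at its lowest located minimum, in electronic energy at B3LYP-D3(BJ)/def2-SVP in the gas phase. For the closure as a whole, the calculation gives a reaction energy of -37.3 kcal/mol between the reactant and the product, each at its lowest located minimum, in electronic energy at B3LYP-D3(BJ)/def2-SVP in the gas phase.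

Now we keep the basis set and take the dispersion term away. On those geometries the step comes out with a barrier of 27.8 kcal/mol above the reactant at its lowest located minimum, in electronic energy at B3LYP/def2-SVP//B3LYP-D3(BJ)/def2-SVP in the gas phase. Beside it stands a reaction energy of -30.9 kcal/mol between the reactant and the product, each at its lowest located minimum, in electronic energy at B3LYP/def2-SVP//B3LYP-D3(BJ)/def2-SVP in the gas phase. At B3LYP-D3(BJ)/def2-SVP, in electronic energy, the D3(BJ) dispersion term lowers the barrier, counted from the reactant at its lowest located minimum, by 7.1 kcal/mol.

Next we change the basis set and put the dispersion term back. Here the step has a barrier of 19.9 kcal/mol above the reactant at its lowest located minimum, in electronic energy at B3LYP-D3(BJ)/6-31G(d)//B3LYP-D3(BJ)/def2-SVP in the gas phase. The closure comes with a reaction energy of -37.8 kcal/mol between the reactant and the product, each at its lowest located minimum, in electronic energy at B3LYP-D3(BJ)/6-31G(d)//B3LYP-D3(BJ)/def2-SVP in the gas phase. From B3LYP-D3(BJ)/def2-SVP to B3LYP-D3(BJ)/6-31G(d)//B3LYP-D3(BJ)/def2-SVP the barrier, counted from the reactant at its lowest located minimum, moves by 0.8 kcal/mol: the two values count as about the same; both barriers are in electronic energy in the gas phase.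

On that same basis set we take the dispersion term away once more. We now read a barrier of 26.9 kcal/mol above the reactant at its lowest located minimum, in electronic energy at B3LYP/6-31G(d)//B3LYP-D3(BJ)/def2-SVP in the gas phase. For the closure we have a reaction energy of -31.4 kcal/mol between the reactant and the product, each at its lowest located minimum, in electronic energy at B3LYP/6-31G(d)//B3LYP-D3(BJ)/def2-SVP in the gas phase. From B3LYP-D3(BJ)/def2-SVP to B3LYP/6-31G(d)//B3LYP-D3(BJ)/def2-SVP the barrier, counted from the reactant at its lowest located minimum, rises by 6.2 kcal/mol; both barriers are in electronic energy in the gas phase.

One functional remains, on that same basis set. The step now has a barrier of 22.2 kcal/mol above the reactant at its lowest located minimum, in electronic energy at M06-2X/6-31G(d)//B3LYP-D3(BJ)/def2-SVP in the gas phase. The closure carries a reaction energy of -42.2 kcal/mol between the reactant and the product, each at its lowest located minimum, in electronic energy at M06-2X/6-31G(d)//B3LYP-D3(BJ)/def2-SVP in the gas phase. From B3LYP-D3(BJ)/def2-SVP to M06-2X/6-31G(d)//B3LYP-D3(BJ)/def2-SVP the barrier, counted from the reactant at its lowest located minimum, rises by 1.5 kcal/mol; both barriers are in electronic energy in the gas phase.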